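In `COC(=O)[C@@H]1[C@@H](Cl)[C@H:1]2[C:9](=O)[O:3][C@@H:5]1[CH:6]=[CH:4]2>>O=[C:9]=[O:3].COC(=O)[C@@H]1[C@@H](Cl)[CH:1]=[CH:4][CH:6]=[CH:5]1`, the ring carbon bonded to C1 carries a chlorine and the ring carbon bonded to C5 carries a methyl ester group, and these two substituted carbons are bonded to each other. C1 and C5 each bear one hydrogen. The reactant is a single molecule in which C1 and C5 are joined along three chains of atoms: through the two substituted carbons, through C4 and C6, which share a carbon-carbon double bond, and through C9 and O3. The chain through C9 and O3 is a cyclic ester: C9 is a carbonyl carbon, with a double bond to its own oxygen, a single bond to O3 and a single bond to C1, and O3 is bonded to C5. The reaction removes this chain at both ends: C1-C9 breaks and C5-O3 breaks. C9 leaves with O3 and its carbonyl oxygen as a molecule of carbon dioxide, where O3-C9 rises to a double bond. On the ring, C1-C4 rises to a double bond, C6-C5 rises to a double bond and C4-C6 drops to a single bond. The product that stays is a ring of six carbon atoms with two carbon-carbon double bonds. Of this reaction's class 42 reactions are computed by us and summarised on a card (the numbers of one class's reactions, counted together); each is, as drawn, a retro-Diels-Alder loss of carbon dioxide from the bicyclic adduct of a 2-pyrone and an alkene; all of them start from the adduct of a 2-pyrone and an (E)-1,2-disubstituted alkene. Electronic energies throughout, at ωB97M-V/def2-TZVP//B3LYP-D3(BJ)/def2-SVP in the gas phase; barriers are measured from the minimum at the reactant end of the path. The card's barriers have a median of 38.3 kcal/mol; eight of ten lie between 35.5 kcal/mol and 39.2 kcal/mol. For a member left out, the estimate by the others' median lies 1.2 kcal/mol from its calculated barrier on the mean; it comes within two kcal/mol for 76% of the members. The card's estimate for this reaction, made without it, comes to 38.3 kcal/mol. This reaction's calculated barrier is 39.5 kcal/mol. Against the card's middle eight tenths this barrier lies over the span's upper end. The estimate is 1.2 kcal/mol too low; this miss is about as large as the card's mean error, 1.2 kcal/mol. At the saddle point, for C1-C9 the card's middle eight tenths run from 1.77 Å to 1.89 Å, the card's estimate is 1.79 Å, the calculated length 1.79 Å; for C5-O3 the card's middle eight tenths run from 2.08 Å to 2.22 Å, the card's estimate is 2.18 Å, the calculated length 2.15 Å.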